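`c1ccc(C[C@H:5]2[CH:7]=[CH:2][CH2:3]2)cc1>>c1ccc(C/[CH:5]=[CH:7]/[CH:2]=[CH2:3])cc1`

`O=C(C(F)(F)F)[C@H:5]1[CH:7]=[CH:2][CH2:3]1>>O=C(C(F)(F)F)/[CH:5]=[CH:7]/[CH:2]=[CH2:3]`

As drawn, from left to right, either reaction is an electrocyclic ring opening of a cyclobutene.

The single change between the two starting molecules is the group on C5: a benzyl group in the benzyl member, a trifluoroacetyl group in the trifluoroacetyl member. Everything else in the two drawings is the same. Each reactant is a cyclobutene, a ring of four carbons with one double bond. Going round the ring, C5 is bonded to C7, C7 to C2 by the double bond, C2 to C3, and C3 back to C5. C5 carries one hydrogen and the varied group, C7 and C2 carry one hydrogen each, and C3 carries two. The bond changes are the same in both reactions. C5-C3 breaks and opens the ring. C5-C7 rises to a double bond, C2-C3 rises to a double bond, and C7-C2 drops to a single bond. The varied group stands directly on C5, an atom of the breaking bond. In the benzyl member, C5 holds a methylene carbon that carries a phenyl ring; in the trifluoroacetyl member, it holds a carbonyl carbon that carries a trifluoromethyl group. The products are open-chain dienes, with C3 as a terminal methylene and C5-C7 drawn trans.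

Both kinds of energy are computed on one set of geometries, optimised at B3LYP-D3(BJ)/def2-SVP, with the harmonic frequencies from there; both members' barriers are counted from the reactant at its lowest located minimum; all barriers here come from one level, B3LYP-D3(BJ)/def2-SVP, in the gas phase; at 1.0 kcal/mol or less a gap counts as too close to call; for the free energies every molecule counts as an ideal gas at 1 atm and 298.15 K.

In electronic energy the calculation gives 33.4 kcal/mol for the benzyl member and 30.2 kcal/mol for the trifluoroacetyl member: the two lie 3.2 kcal/mol apart, and the trifluoroacetyl member has the lower barrier.

The barriers in free energy are 31.1 kcal/mol for the benzyl member and 28.4 kcal/mol for the trifluoroacetyl member, a gap of 2.7 kcal/mol with the trifluoroacetyl member as the lower.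

With the change of the kind of energy the benzyl member's barrier moves by -2.3 kcal/mol and the trifluoroacetyl member's by -1.8 kcal/mol; the gap between the two, counted as the trifluoroacetyl member's barrier less the benzyl member's, changes from -3.2 kcal/mol to -2.7 kcal/mol, by 0.5 kcal/mol.

For the 177 pairs counted in this class, which 120 reactions make up, the same change of the kind of energy moves a barrier by 1.7 kcal/mol in the median and a pair's gap by 0.4 kcal/mol, sizes without sign; eight of ten gaps move by 0.7 kcal/mol or less; counted over the 110 pairs whose gap is called in electronic energy: the same order in free energy in 100, the other order in none, too close to call in 10; the count takes in this pair too.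

As for a further pair of this class, the gap in free energy is estimated as the gap in electronic energy, plus or minus 0.7 kcal/mol in eight cases of ten; against a gap's 0.4 kcal/mol, a barrier's own median move is 1.7 kcal/mol: twice as much or more; none of these numbers says how accurate the harmonic treatment is.

This pair's gap moves by 0.5 kcal/mol, within the allowance of 0.7 kcal/mol; the order of the two holds, with the trifluoroacetyl member the lower in electronic energy as in free energy.

How often such an estimate holds was counted on some computed cases of the class; for further cases it may hold less often.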